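Four paths start from the same two molecules, `Cl[C:8]1=[CH:9][CH:7]=[CH:6]C1` and `COC(=O)[C:2](Br)=[CH2:4]`. In the ring molecule, C8 carries the chlorine and C6 stands at the other end of the two double bonds; in the ester, C2 carries the bromine and the ester group, and C4 is the methylene end. What differs is which end meets which. The ortho pairing joins C8 to C2 and C6 to C4, as in `Cl[C:8]1=[CH:9][CH:7]=[CH:6]C1.COC(=O)[C:2](Br)=[CH2:4]>>COC(=O)[C@@:2]1(Br)[C@@:8]2(Cl)C[C@H:6]([CH:7]=[CH:9]2)[CH2:4]1`; the meta pairing joins C8 to C4 and C6 to C2, as in `Cl[C:8]1=[CH:9][CH:7]=[CH:6]C1.COC(=O)[C:2](Br)=[CH2:4]>>COC(=O)[C@@:2]1(Br)[C@@H:6]2C[C@@:8](Cl)([CH:9]=[CH:7]2)[CH2:4]1`. Each pairing goes by two names, exo and endo, with the same bonds changing under both. In all four paths two new bonds form, C9-C7 rises to a double bond, and C8-C9, C7-C6 and C2-C4 each drop to a single bond. At the transition state the reacting atoms form a ring of six atoms, with the ester carbonyl group s-cis to the C2-C4 double bond in every case.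

A drawing of these changes gives neither a distance nor a height, and the questions start there. Bond orders are Wiberg bond orders in the IAO basis and charges are IAO charges, at B3LYP-D3(BJ)/def2-SVP. How far apart do the joining atoms still stand at each transition state? Has one new bond come further than the other, and is it the same one in every path? How high does each transition state stand, and can the exo and endo names of one pairing be told apart at all?

Take the distances one path at a time. The optimised structures have 2.68 Å for C8-C2 and 1.98 Å for C6-C4 at the transition state of the exo ortho path. Next stand 2.06 Å for C8-C4 and 2.44 Å for C6-C2 at the transition state of the endo meta path. The third geometry has 2.03 Å for C8-C4 and 2.50 Å for C6-C2 at the transition state of the exo meta path. The fourth has 2.66 Å for C8-C2 and 2.00 Å for C6-C4 at the transition state of the endo ortho path.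

Distances give no height yet. Unless something else is named, an energy here is an electronic energy at ωB97M-V/def2-TZVP on geometries from B3LYP-D3(BJ)/def2-SVP in the gas phase, and a barrier is counted from the separated molecules. The calculation gives a barrier of 11.5 kcal/mol in electronic energy above the separated molecules at ωB97M-V/def2-TZVP//B3LYP-D3(BJ)/def2-SVP in the gas phase on the exo ortho path. Next comes a barrier of 12.6 kcal/mol in electronic energy above the separated molecules at ωB97M-V/def2-TZVP//B3LYP-D3(BJ)/def2-SVP in the gas phase on the endo meta path. The third value is a barrier of 12.7 kcal/mol in electronic energy above the separated molecules at ωB97M-V/def2-TZVP//B3LYP-D3(BJ)/def2-SVP in the gas phase on the exo meta path. The fourth is a barrier of 12.0 kcal/mol in electronic energy above the separated molecules at ωB97M-V/def2-TZVP//B3LYP-D3(BJ)/def2-SVP in the gas phase on the endo ortho path. Across the series the numbers span a range of 1.2 kcal/mol between the lowest and the highest value of the barrier in electronic energy above the separated molecules at ωB97M-V/def2-TZVP//B3LYP-D3(BJ)/def2-SVP in the gas phase in the series.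

Can the two ortho paths be separated? The barrier in electronic energy above the separated molecules at ωB97M-V/def2-TZVP//B3LYP-D3(BJ)/def2-SVP in the gas phase of the endo ortho path and that of the exo ortho path lie 0.5 kcal/mol apart, which counts as about the same. On that gap, the exo ortho path and the endo ortho path lie too close to name a winner. And the meta paths, set against the exo ortho path? Going from the exo ortho path to the endo meta path raises the barrier in electronic energy above the separated molecules at ωB97M-V/def2-TZVP//B3LYP-D3(BJ)/def2-SVP in the gas phase by 1.1 kcal/mol, from 11.5 kcal/mol to 12.6 kcal/mol. Likewise, going from the exo ortho path to the exo meta path raises the barrier in electronic energy above the separated molecules at ωB97M-V/def2-TZVP//B3LYP-D3(BJ)/def2-SVP in the gas phase by 1.2 kcal/mol, from 11.5 kcal/mol to 12.7 kcal/mol. Set against the endo ortho path? The barrier in electronic energy above the separated molecules at ωB97M-V/def2-TZVP//B3LYP-D3(BJ)/def2-SVP in the gas phase on the endo meta path, 12.6 kcal/mol, and that on the endo ortho path, 12.0 kcal/mol, are about the same, and the barrier in electronic energy above the separated molecules at ωB97M-V/def2-TZVP//B3LYP-D3(BJ)/def2-SVP in the gas phase on the endo ortho path, 12.0 kcal/mol, and that on the exo meta path, 12.7 kcal/mol, are about the same. Do the four products lie apart as well? In rising order of the reaction energy in electronic energy between the separate, relaxed molecules of the two sides at ωB97M-V/def2-TZVP//B3LYP-D3(BJ)/def2-SVP in the gas phase: the endo meta path, -34.5 kcal/mol; the exo meta path, -33.3 kcal/mol; the endo ortho path, -31.3 kcal/mol, and the exo ortho path, -30.6 kcal/mol, about the same.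

Back to the transition states, and to the question of which new bond has come further. At the transition state of the exo ortho path, C8-C2 is less advanced than C6-C4. For the other ortho name, C6-C4 is further along than C8-C2 at the transition state of the endo ortho path. Among the meta names, at the transition state of the endo meta path, C6-C2 is less advanced than C8-C4, and at the transition state of the exo meta path, C8-C4 is further along than C6-C2.

What of the charges on the two ends of the ester's double bond? The calculation finds a charge of -0.16 e on C2 at the transition state of the exo ortho path and a charge of -0.24 e on C4. Beside them stand a charge of -0.14 e on C2 at the transition state of the endo meta path and a charge of -0.25 e on C4. Next come a charge of -0.15 e on C2 at the transition state of the exo meta path and a charge of -0.24 e on C4. The remaining geometry has a charge of -0.16 e on C2 at the transition state of the endo ortho path and a charge of -0.24 e on C4.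

Where on the way from the two molecules to the products do these structures stand? The transition state is early in all four paths.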